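In `CC[C:4]#[N+:1][N-:2]C.C1CC1[C:9]#[CH:6]>>CC[c:4]1[n:1][n:2](C)[cH:6][c:9]1C1CC1` the bonds to be made are C4-C9 and N2-C6, and no bond is drawn as breaking outright. The step drawn here, read from left to right, is a 1,3-dipolar cycloaddition of a nitrile imine to an alkyne. One molecule, `CC[C:4]#[N+:1][N-:2]C`, is the nitrile imine: a chain of C4, N1 and N2, with C4 triple-bonded to a positively charged N1 and with the negative charge on N2. An ethyl group stands on C4 and a methyl group on N2. The other molecule, `[CH:6]#[C:9]C1CC1`, is a terminal alkyne: C6 carries the hydrogen, and C9 carries the cyclopropyl group, a three-membered carbon ring. The carbon with the ethyl group ends up bonded to the carbon with the cyclopropyl group, and the nitrogen with the methyl group to the carbon with the hydrogen. C4-N1 and C9-C6, both drawn triple in the reactants, are drawn as ring bonds in `CCc1nn(C)cc1C1CC1`. That product is a pyrazole, a five-membered ring with two neighbouring nitrogens and no formal charges. Every barrier is taken from the separated molecules; the barriers told here are electronic energies, all at B3LYP-D3(BJ)/def2-SVP; the structures are the gas-phase ones throughout, and a solvent model is laid on them in single-point calculations. In the gas phase this step's barrier is 5.3 kcal/mol; in a conductor-like polarizable continuum model of acetonitrile it is 7.1 kcal/mol: the change of medium shifts the barrier by +1.8 kcal/mol. Across the 341 steps counted in this class, eight of ten shifts lie from +1.3 kcal/mol to +3.1 kcal/mol, around a median of +2.1 kcal/mol; this step, itself counted, lies within that span. When a further step of the class is taken up, add 2.1 kcal/mol to the value in the gas phase, and the result estimates that step's barrier in the conductor-like model of acetonitrile; that estimate has a margin of 1.0 kcal/mol, the farthest that the span runs from its median; no error of a continuum model is in that margin, only the spread of the shift. Carried out on this step, the rule gives 5.3 kcal/mol plus 2.1 kcal/mol, that is 7.4 kcal/mol; computed in the conductor-like model of acetonitrile, the barrier is 7.1 kcal/mol, a distance of 0.3 kcal/mol, inside the margin; had nothing been added, 1.8 kcal/mol would lie between the two.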